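`COc1ccc([CH:4]=[N+:9]=[N-:6])cc1.C[C:5]#[CH:1]>>COc1ccc([C@H:4]2[N:9]=[N:6][C:5](C)=[CH:1]2)cc1`

`COc1ccc([CH:4]=[N+:9]=[N-:6])cc1.Br[C:5]#[CH:1]>>COc1ccc([C@@H:4]2[N:9]=[N:6][C:5](Br)=[CH:1]2)cc1`

The two reactions shown share their class: either one, taken from left to right as drawn, is a 1,3-dipolar cycloaddition of a diazo compound to an alkyne.

One group changes between the two: a methyl group in the methyl member, a bromine atom in the bromo member. The left-hand side of each reaction holds two separate molecules. One is the same diazo compound in both: C4 bears one hydrogen and the methoxyphenyl ring and is double-bonded to N9, which is joined to the end nitrogen N6. N9 carries a formal plus charge and N6 a formal minus charge. The other molecule is an alkyne with the triple bond C1-C5 and a hydrogen on C1. The right-hand side holds one molecule, a ring of five atoms, C4, N9, N6, C5 and C1, with no formal charges. Two bonds form in both reactions: C4-C1 and N6-C5. C4-N9 drops to a single bond, and C1-C5 is a double bond on the right-hand side. No atom leaves either reaction. The changed group stands directly on C5, an atom whose bonds change: on the left-hand side on an alkyne carbon, on the right-hand side on a ring carbon bonded to N6.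

Lower means more negative or less positive, and a lower member is named only where the two differ by more than 1.0 kcal/mol; reactants and products keep the structures optimised at B3LYP-D3(BJ)/def2-SVP, at whichever level their energy is computed; only the level changes; the reaction energies stay electronic and in the gas phase; both reaction energies are defined alike: the difference between the separate, relaxed molecules of the two sides, with the left-hand side subtracted.

The methyl member has a reaction energy of -49.3 kcal/mol at B3LYP-D3(BJ)/def2-SVP, the bromo member one of -53.7 kcal/mol; the difference comes to 4.4 kcal/mol, and the lower value belongs to the bromo member.

Taken at B3LYP-D3(BJ)/def2-TZVP, the reaction energy is -45.1 kcal/mol in the methyl member's case and -50.3 kcal/mol in the bromo member's: the bromo member is lower in reaction energy by 5.2 kcal/mol.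

Run the bromo member's reaction forwards and the methyl member's backwards, on paper: the energy of that exchange is the bromo member's reaction energy less the methyl member's.

On going from B3LYP-D3(BJ)/def2-SVP to B3LYP-D3(BJ)/def2-TZVP the reaction energy of the methyl member shifts by +4.2 kcal/mol, the one of the bromo member by +3.4 kcal/mol; the difference was -4.4 kcal/mol and becomes -5.2 kcal/mol: a change of 0.8 kcal/mol.

The count for this class covers 566 pairs built from 491 reactions: this change of level shifts a reaction energy by 5.3 kcal/mol and the difference within a pair by 0.6 kcal/mol, median sizes; in eight pairs out of ten the difference changes by at most 1.2 kcal/mol; a lower member can be named at B3LYP-D3(BJ)/def2-SVP in 448 pairs: at B3LYP-D3(BJ)/def2-TZVP the same member is lower in 390, the other in 3, and the call is too close in 55; this pair was itself counted for the class.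

For a pair of the class that was not counted, no correction is applied: the difference at B3LYP-D3(BJ)/def2-SVP is taken over at B3LYP-D3(BJ)/def2-TZVP, and eight times out of ten that misses by 1.2 kcal/mol or less; of the 448 ranked pairs the ranking survives in 390; one reaction energy alone shifts by 5.3 kcal/mol in the median, at least double the 0.6 kcal/mol of a difference; what is measured is the change of level, not the error of either level.

The rule, applied to this pair, misses by 0.8 kcal/mol, within the 1.2 kcal/mol allowed; the bromo member stays the lower member, at B3LYP-D3(BJ)/def2-SVP and at B3LYP-D3(BJ)/def2-TZVP.

How often such an estimate holds was counted on some computed cases of the class; for further cases it may hold less often.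

With the geometries unchanged, a better level, ωB97M-V/def2-TZVP, gives reaction energies of -53.6 kcal/mol for the methyl member and -58.4 kcal/mol for the bromo member.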